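How much does the barrier of this step depend on the level of theory?

Let us take it slowly, with the bonds to be made and broken, their heavy atoms all labelled in `CCc1cc(C)c[n:5]c1.C[C:8](=[O:1])[O:6][OH:9]>>CCc1cc(C)c[n+:5]([O-:9])c1.C[C:8]([OH:1])=[O:6]`: N5-O9 and H9-O1 form, while O9-H9 and O9-O6 break. N5 is the nitrogen of a six-membered ring that carries an ethyl and a methyl group, and those groups stay as drawn. In the peroxy group, O9 is bonded to both O6 and H9. On the other side of the arrow, O9 stands on N5 and the former H9 stands on O1. At C8, the C8-O1 bond drops to a single bond and the O6-C8 bond rises to a double bond. As drawn, from left to right, this step is an oxidation of a pyridine at nitrogen to its N-oxide by a peracid.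

The saddle point and the minima on both sides were optimised at B3LYP-D3(BJ)/def2-SVP, and every other level is a single point on those geometries. What does each of the other levels do to the barrier? How high is the barrier at each one? And what becomes of the reaction energy?

Unless something else is named, an energy here is an electronic energy at B3LYP-D3(BJ)/def2-SVP in the gas phase and a barrier is counted from the separated molecules.

Begin with a change of basis set alone: set against B3LYP-D3(BJ)/def2-SVP, B3LYP-D3(BJ)/def2-TZVP//B3LYP-D3(BJ)/def2-SVP raises the barrier, counted from the separated molecules, by 1.2 kcal/mol; both barriers are in electronic energy in the gas phase. Now a level with another functional and that same basis set: set against B3LYP-D3(BJ)/def2-SVP, M06-2X/def2-TZVP//B3LYP-D3(BJ)/def2-SVP raises the barrier, counted from the separated molecules, by 14.1 kcal/mol; both barriers are in electronic energy in the gas phase. The third functional comes on two basis sets, and the first of them is the basis set of the geometry's own level: set against B3LYP-D3(BJ)/def2-SVP, ωB97X-D/def2-SVP//B3LYP-D3(BJ)/def2-SVP raises the barrier, counted from the separated molecules, by 8.4 kcal/mol; both barriers are in electronic energy in the gas phase. Then the same functional on the other basis set: set against B3LYP-D3(BJ)/def2-SVP, ωB97X-D/def2-TZVP//B3LYP-D3(BJ)/def2-SVP raises the barrier, counted from the separated molecules, by 9.8 kcal/mol; both barriers are in electronic energy in the gas phase.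

So how high is the saddle point at each level, taken in that same order? On the geometries optimised at B3LYP-D3(BJ)/def2-SVP, the saddle point's and those of the minima on both sides, the barrier in electronic energy above the separated molecules in the gas phase comes to 11.0 kcal/mol at B3LYP-D3(BJ)/def2-SVP, 12.2 kcal/mol at B3LYP-D3(BJ)/def2-TZVP, 25.1 kcal/mol at M06-2X/def2-TZVP, 19.4 kcal/mol at ωB97X-D/def2-SVP and 20.8 kcal/mol at ωB97X-D/def2-TZVP.

Now the reaction energies, in the same order of levels. The series opens with a -26.2 kcal/mol reaction energy in electronic energy between the separate, relaxed molecules of the two sides at B3LYP-D3(BJ)/def2-SVP in the gas phase. Beside it stands a -25.6 kcal/mol reaction energy in electronic energy between the separate, relaxed molecules of the two sides at B3LYP-D3(BJ)/def2-TZVP//B3LYP-D3(BJ)/def2-SVP in the gas phase. The third entry is a -24.5 kcal/mol reaction energy in electronic energy between the separate, relaxed molecules of the two sides at M06-2X/def2-TZVP//B3LYP-D3(BJ)/def2-SVP in the gas phase. The pair that remains starts with a -26.5 kcal/mol reaction energy in electronic energy between the separate, relaxed molecules of the two sides at ωB97X-D/def2-SVP//B3LYP-D3(BJ)/def2-SVP in the gas phase. The series closes with a -25.7 kcal/mol reaction energy in electronic energy between the separate, relaxed molecules of the two sides at ωB97X-D/def2-TZVP//B3LYP-D3(BJ)/def2-SVP in the gas phase.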